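`C[N+:8](=[CH2:3])[N-:4]C(=O)C(F)(F)F.CO/[CH:1]=[CH:9]/C`

We have two bonds to make, C3-C1 and N4-C9, and the whole step stands on the board as `C[N+:8](=[CH2:3])[N-:4]C(=O)C(F)(F)F.CO/[CH:1]=[CH:9]/C>>CO[C@H:1]1[CH2:3][N:8](C)[N:4](C(=O)C(F)(F)F)[C@@H:9]1C`. Alongside those two new bonds, C3-N8 drops to a single bond and C1-C9 drops to a single bond. The step drawn here, read from left to right, is a 1,3-dipolar cycloaddition of an azomethine imine to an alkene.

Let us read the partners slowly. On the left, N8 carries a formal positive charge and a methyl group. It is double-bonded to the methylene carbon C3 and joined to N4, which carries a formal negative charge and the trifluoroacetyl group. In the other molecule, C1 bears the methoxy group and C9 bears a methyl group. With C3 joined to C1 and N4 joined to C9, the atoms C1, C3, N8, N4 and C9 close a five-membered ring, and both formal charges are gone.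

The saddle point between these two sides has the exo shape. We locate it, and the minima on both sides, at B3LYP-D3(BJ)/def2-SVP, and every other level we use today is a single point on those optimised structures. Two questions go on the board. How high is this saddle point above the separated molecules? And how far does that number differ from one level to the next?

What follows is electronic energy at B3LYP-D3(BJ)/def2-SVP in the gas phase, with each barrier counted from the separated molecules, wherever nothing else is named. For the saddle point we have located, the calculation starts us off with a barrier of 7.0 kcal/mol at B3LYP-D3(BJ)/def2-SVP in the gas phase, in electronic energy, above the separated molecules. The first single point brings a barrier of 12.6 kcal/mol at M06-2X/6-311+G(d,p)//B3LYP-D3(BJ)/def2-SVP in the gas phase, in electronic energy, above the separated molecules. The second single point gives a barrier of 15.2 kcal/mol at ωB97X-D/def2-TZVP//B3LYP-D3(BJ)/def2-SVP in the gas phase, in electronic energy, above the separated molecules.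

Now the other end of the path, the ring itself. What energy separates it from the two starting molecules? The optimised structures give a reaction energy of -41.8 kcal/mol at B3LYP-D3(BJ)/def2-SVP in the gas phase, in electronic energy, between the separate, relaxed molecules of the two sides. The first single point brings a reaction energy of -43.8 kcal/mol at M06-2X/6-311+G(d,p)//B3LYP-D3(BJ)/def2-SVP in the gas phase, in electronic energy, between the separate, relaxed molecules of the two sides. The second single point gives a reaction energy of -42.1 kcal/mol at ωB97X-D/def2-TZVP//B3LYP-D3(BJ)/def2-SVP in the gas phase, in electronic energy, between the separate, relaxed molecules of the two sides.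

We come back to the barrier and set each single point against the level of the optimisation, in the same order. From B3LYP-D3(BJ)/def2-SVP to M06-2X/6-311+G(d,p)//B3LYP-D3(BJ)/def2-SVP the barrier, counted from the separated molecules, rises by 5.6 kcal/mol; both barriers are in electronic energy in the gas phase. Turning to the second single point, from B3LYP-D3(BJ)/def2-SVP to ωB97X-D/def2-TZVP//B3LYP-D3(BJ)/def2-SVP the barrier, counted from the separated molecules, rises by 8.2 kcal/mol; both barriers are in electronic energy in the gas phase. Endo and exo go by the alkene's methyl group here, and not by its ether group.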